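Notes to self on the oxygen transfer from `C[C:2](=[O:10])[O:5][OH:8]` to `CC(=O)O[CH:1]=[C:7](C)C`. Start with what the drawings show. In the alkene, C1 carries one hydrogen and the oxygen of an acetoxy group; C7 carries two methyl groups. In the peracid, C2 is the carbonyl carbon, joined to a methyl group, to the carbonyl oxygen O10 and to O5. O5 is joined to O8, and O8 bears H8. The products are `CC(=O)O[C@H]1OC1(C)C` and `CC(=O)O`. The first of these contains a three-membered ring.

Bookkeeping of the bonds. C1-O8 forms and C7-O8 forms, so O8 ends up bridging the two former alkene carbons. O8-O5 breaks. O8-H8 breaks and H8-O10 forms, which puts the hydrogen on the former carbonyl oxygen. C1-C7 drops to a single bond. In the acid as drawn, the double bond now sits between C2 and O5.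

What would one expect without any numbers? The forecaster reasoned that the acetoxy oxygen on C1 pushes electron density toward C7, and that the two methyl groups make C7 still more nucleophilic (the latter is probably mistaken, since they enrich the alkene as a whole but push its π density toward C1). It reasoned that O8 is the electrophilic end of the peracid. The forecaster expected this pairing of polarities to keep the barrier low. The forecaster argued that a strong donor alkene should place the transition state early on the path. For the hydrogen, the forecaster thought that O8 would release H8 only once the oxygen-oxygen bond is largely gone. It therefore expected C7-O8 to change before O8-H8. The forecaster pictured a single saddle point with the hydrogen shift coming afterwards, so the path should run in two stages.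

Now the calculation. Two conventions to keep in mind: energies are given in electronic energy at B3LYP-D3(BJ)/def2-SVP in the gas phase, unless something else is named, and a barrier is counted from the complex of the two partners. Also, by bond order is meant the Wiberg bond order in the IAO basis, by charge the IAO charge.

Near the reactant end, the things to look at are the distances from O8 to the two carbons and the contact between H8 and O10. 4% into the stretch of the path in which the bonds change, the electronic energy at B3LYP-D3(BJ)/def2-SVP in the gas phase stands at 12.1 kcal/mol above the complex of the two partners; C1-O8 is 2.40 Å long (bond order 0.06), C7-O8 is 2.40 Å long (0.06), H8-O10 is 1.71 Å long (0.11), O8-H8 is 0.99 Å long (0.75), O8-O5 is 1.52 Å long (0.88).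

Next question: where along this stretch is the top? In the calculation, the transition state lies at 36% of the stretch of the path in which the bonds change. On its position, the blind forecast that the transition state would be early holds: judged by how far the bond changes have come, the transition state is early. At the top the climb comes out as a barrier of 19.3 kcal/mol in electronic energy above the complex of the two partners at B3LYP-D3(BJ)/def2-SVP in the gas phase. The single-point check on the same geometry has a barrier of 27.4 kcal/mol in electronic energy above the complex of the two partners at ωB97M-V/def2-TZVP//B3LYP-D3(BJ)/def2-SVP in the gas phase. Regarding the height: the blind forecast of 12.0 kcal/mol for the barrier in electronic energy above the complex of the two partners at B3LYP-D3(BJ)/def2-SVP in the gas phase came out 7.3 kcal/mol too low.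

Past the top, the same five bonds are worth checking again, with an eye on whether H8 still sits on O8. 52% into the stretch of the path in which the bonds change, the electronic energy at B3LYP-D3(BJ)/def2-SVP in the gas phase stands at 16.9 kcal/mol above the complex of the two partners; C1-O8 is 1.95 Å long (bond order 0.41), C7-O8 is 1.94 Å long (0.43), H8-O10 is 1.57 Å long (0.20), O8-H8 is 1.04 Å long (0.67), O8-O5 is 2.00 Å long (0.32).

How do the two bonds to hydrogen relate to the oxygen-oxygen bond and to each other? For the peroxide bond, along the path O8-O5 changes before O8-H8. For the hydrogen itself, along the path H8-O10 and O8-H8 change together. A marker for my own later use: O8-O5 reaches half of its change at 38% of the stretch of the path in which the bonds change, and O8-H8 reaches half of its change at 80% of that stretch.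

The sequence of ring closure and hydrogen shift: the blind forecast that C7-O8 would change before O8-H8 along the path holds: along the path C7-O8 changes before O8-H8.

The forecast that the path would run in two stages does not hold: along the path the bonds change in one stage.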